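The question is how high the barrier of the step `C1(=O)NC(=O)[C@H](O1)c1[c:4](OC)[cH:8][c:5](c(Cl)c1)C.F[C:1](F)F>>[C:4]1(OC)C(=CC(=[C:5](C)[C@@H:8]1[C:1](F)(F)F)Cl)[C@H]1OC(=O)NC1=O` lies and how long C8-C1 is at its transition state. The forecaster could see the structures, the bonds that change, the level, the medium and what was asked, and it could see no number of the calculation. As drawn, the step is an attack of a small carbon radical on a ring carbon of a six-membered aromatic ring.

The forecaster pictured the trifluoromethyl radical as strongly electron-poor and highly reactive. It reasoned that the methoxy group on C4 would make the ring electron-rich and favour polar charge transfer from ring to radical at the saddle point. It thought that the oxygen lone pair would stabilize the developing radical at C4. The methyl group on C5 should add a little further electron donation. The chlorine and the second ring should withdraw electrons somewhat and offset these effects slightly. The forecaster judged that the substituted neighbours of C8 would oppose the incoming radical only mildly because the new bond should be long at the transition state. It reasoned that disrupting the aromatic ring would supply the intrinsic barrier. The forecaster expected the strong new bond and the polar assistance to keep the transition state early and reactant-like. It therefore expected a positive electronic barrier and a long forming C8-C1 bond.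

Now the calculation. The neural network potential OrbMol v2 produced both geometries and energies. Throughout, counting starts at the separate molecules, with gas-phase electronic energy. The calculation shows a barrier that comes to 2.9 kcal/mol. On the barrier, the blind guess of 3.5 kcal/mol for the barrier lies 0.6 kcal/mol over the calculated value. The step as drawn has a -21.1 kcal/mol reaction energy between the isolated, relaxed molecules of both sides. The path was traced from a single initial conformer.

Next come the bonds around C8. C4 carries the methoxy group and C5 the methyl group, and each is a ring neighbour of C8. In the drawn product C8-C1 forms, and C4-C8 and C8-C5 each drop to a single bond. The reactant ring shows C4-C8 measuring 1.39 Å at the path's reactant end and a C8-C5 distance of 1.40 Å at the reactant end of the path. The transition state shows a C4-C8 distance of 1.41 Å at the saddle and a C8-C5 distance of 1.42 Å at the transition state. The product shows a C4-C8 distance of 1.50 Å at the path's end and a C8-C5 distance of 1.51 Å at the product end. For the new bond, the product has C8-C1 measuring 1.54 Å at the product end of the path. The transition state has C8-C1 of length 2.19 Å at the saddle point. The forecast of 2.30 Å for C8-C1 is 0.11 Å longer than the calculated value. The potential imitates ωB97M-V with def2-TZVPD. To agree with DFT on steps of this kind, the energy of the separated reactants was raised by four tenths of a kcal/mol.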